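What could be known before any calculation? The forecaster had the two structures, `C[C:4](C)=[N:3][CH:9]=[N+:5]=[CH-:7]` and `C[C:4]1(C)[CH:7]=[N:5][CH:9]=[N:3]1`, the bonds that change, and the method. It had no energy, no geometry and no bond order. As drawn, the reactant is an open chain: C7 carries a formal negative charge, N5 next to it a formal positive charge, then come C9, N3 and C4, and C4 bears two methyl groups. In the product C4-C7 is a new bond, so a ring of five atoms closes and no bond breaks.

How did the reasoning go from there? The forecaster pictured a pericyclic ring closure of a conjugated dipole. It reasoned that C7 is a nucleophilic carbon and that N3 polarises C4 into a fairly positive centre for it. The chain would have to bend at the C7 end and turn about C9-N3 so that the two ends meet. The methyl groups were thought to make C4 somewhat poorer as an electrophile, yet the forecaster argued that they also help the chain to close. The forecaster judged the dipole to be high in energy already and the new sigma bond to be strongly exothermic to form. It expected an easy closure on those grounds. For the saddle point it expected the separation usual for a partly formed carbon-carbon bond in a pericyclic closure. C4 should still be largely planar there, and the forecaster concluded that the transition state would lie neither on the reactant side nor on the product side of the path.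

What has to be known first is whether there is one saddle point on the way. In the calculation the path has a single stage, and the saddle point has a single imaginary frequency of 328i cm-1. How close have the two ends come? The optimised structure shows a C4-C7 distance of 2.60 Å at the transition state, against a C4-C7 distance of 1.51 Å at the product end of the path. On that separation, the blind forecast of 2.20 Å for C4-C7 at the transition state was 0.40 Å too short.

A distance alone does not say how much bond there is. A convention is needed: bond orders are Wiberg bond orders in the IAO basis and charges are IAO charges, at B3LYP-D3(BJ)/def2-SVP. The closing contact appears as C4-C7 with a bond order of 0.25 at the transition state, and C4-C7 has covered 20% of the way to its product bond order. Along the chain the computed structure has C4-N3 with a bond order of 1.53, C9-N3 with a bond order of 1.44 and C9-N5 with a bond order of 1.35. Where on the path does that put the saddle point? The blind forecast that the transition state would be central does not hold: this is an early transition state.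

What remains is the height. For this, energies are given in electronic energy at ωB97M-V/def2-TZVP//B3LYP-D3(BJ)/def2-SVP in the gas phase, unless something else is named, and a barrier is counted from the minimum at the reactant end of the path. The product end is reached with a reaction energy in electronic energy between the minima at the two ends of the path at ωB97M-V/def2-TZVP//B3LYP-D3(BJ)/def2-SVP in the gas phase that comes to -54.7 kcal/mol. Does the climb depend on the functional? Keeping the structures of the saddle point and of the minima on both sides as B3LYP-D3(BJ)/def2-SVP gave them, the barrier in electronic energy above the minimum at the reactant end of the path in the gas phase is 12.0 kcal/mol at B3LYP-D3(BJ)/def2-SVP, 12.9 kcal/mol at M06-2X/def2-TZVP and 10.4 kcal/mol at ωB97M-V/def2-TZVP. As for the height, the blind forecast of 14.0 kcal/mol for the barrier in electronic energy above the minimum at the reactant end of the path at ωB97M-V/def2-TZVP//B3LYP-D3(BJ)/def2-SVP in the gas phase was 3.6 kcal/mol too high.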